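In `C[CH-:1]/[NH+:9]=[C:7](/N)[CH:6]=[CH2:4]` the carbon C1 carries a methyl group and a formal negative charge, and it is bonded to N9, which carries the formal positive charge and one hydrogen. N9 is drawn with a double bond to C7. C7 holds an amino group and the vinyl unit made of C6 and the methylene end C4.

Which atoms must meet? The product `C[CH:1]1[CH2:4][CH:6]=[C:7](N)[NH:9]1` is a five-membered ring of C1, C4, C6, C7 and N9. C1 and C4 stand at the two ends of that chain, so the ring closes through a new bond, C1-C4.

What becomes of the other bonds? C4-C6 and C7-N9 drop to single bonds, and C7-C6 rises to a double bond. The formal charges on C1 and N9 are gone in the product as drawn, and the amino group stays on C7.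

Where do the structures come from? The saddle point and the minima on both sides of it were optimised at B3LYP-D3(BJ)/def2-SVP in the gas phase, and each other level is a single point on those structures.

How high is the barrier of this ring closure, and how does the number stand at each level? A convention is needed for that: energies are given in electronic energy at B3LYP-D3(BJ)/def2-SVP in the gas phase, unless something else is named, and a barrier is counted from the minimum at the reactant end of the path.

At the level of the geometries themselves the ring closure has a 12.2 kcal/mol barrier in electronic energy above the minimum at the reactant end of the path at B3LYP-D3(BJ)/def2-SVP in the gas phase.

What does the next level in the row give? Its single points yield a 12.4 kcal/mol barrier in electronic energy above the minimum at the reactant end of the path at M06-2X/def2-TZVP//B3LYP-D3(BJ)/def2-SVP in the gas phase.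

And the third level? There the step has an 11.2 kcal/mol barrier in electronic energy above the minimum at the reactant end of the path at ωB97M-V/def2-TZVP//B3LYP-D3(BJ)/def2-SVP in the gas phase.

What about the energy between the two ends of the path? The calculation finds a -36.5 kcal/mol reaction energy in electronic energy between the minima at the two ends of the path at B3LYP-D3(BJ)/def2-SVP in the gas phase. The second level has a -43.1 kcal/mol reaction energy in electronic energy between the minima at the two ends of the path at M06-2X/def2-TZVP//B3LYP-D3(BJ)/def2-SVP in the gas phase. The third comes out with a -46.9 kcal/mol reaction energy in electronic energy between the minima at the two ends of the path at ωB97M-V/def2-TZVP//B3LYP-D3(BJ)/def2-SVP in the gas phase.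

How does the barrier shift against the level of the geometries? For the second level, in electronic energy in the gas phase, the change from B3LYP-D3(BJ)/def2-SVP to M06-2X/def2-TZVP//B3LYP-D3(BJ)/def2-SVP moves the barrier, counted from the minimum at the reactant end of the path, by 0.2 kcal/mol, which counts as about the same.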